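Student: What happens when this aryl azide meets this alkyne with a methoxy group on it, and how high is the barrier?

Tutor: Let us start with what the drawing shows, atom by atom. The reaction as drawn is `O=[N+]([O-])c1ccc([N:3]=[N+:6]=[N-:9])cc1.CO[C:2]#[CH:4]>>CO[c:2]1[n:9][n:6][n:3](-c2ccc([N+](=O)[O-])cc2)[cH:4]1`. On the azide side, N3 is the nitrogen bonded to the benzene ring, and that ring carries a nitro group on the carbon opposite the azide. N6 stands in the middle of the azide chain with a formal positive charge, and N9 is the terminal nitrogen with a formal negative charge. On the alkyne side, C2 carries the methoxy group through its oxygen, and C4 carries the hydrogen. C4-C2 is drawn as a triple bond, and N6-N9 is drawn as a double bond.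

Now read across the arrow. N3 is bonded to C4 in the product, and N9 is bonded to C2, so two new bonds form: N3-C4 and N9-C2. The product holds a five-membered ring with three nitrogens in a row and two carbons. The aryl ring stays on N3, the methoxy group on C2 and the hydrogen on C4. As drawn, from left to right, this step is a 1,3-dipolar cycloaddition of an azide to an alkyne.

We can take the open questions one at a time, walking from the reactant end to the product end. Two conventions come along: energies are given in electronic energy at B3LYP-D3(BJ)/def2-SVP in the gas phase and a barrier is counted from the complex of the two partners, unless something else is named. Also, by bond order is meant the Wiberg bond order in the IAO basis, by charge the IAO charge. The path runs in one stage.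

Where does the transition state lie? In the calculation, the transition state lies at 29% of the stretch of the path in which the bonds change. The atom pairs to look at there are N3 with C4 and N9 with C2: at 29% of the stretch of the path in which the bonds change, the electronic energy at B3LYP-D3(BJ)/def2-SVP in the gas phase is 19.9 kcal/mol above the complex of the two partners, with N3-C4 at 2.25 Å (bond order 0.25), N9-C2 at 2.22 Å (0.27).

How far have the two forming bonds come at that spot? In the computed structure, the two forming bonds have made 21% of their change in bond order at the transition state, on average: by that measure (under 40% early, over 60% late) it is early; where it lies on the way, in per cent of the stretch, is another measure.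

And how high is the barrier? The calculation gives a barrier of 19.9 kcal/mol above the complex of the two partners, in electronic energy at B3LYP-D3(BJ)/def2-SVP in the gas phase. Beside it stands a barrier of 25.5 kcal/mol above the complex of the two partners, in electronic energy at ωB97M-V/def2-TZVP//B3LYP-D3(BJ)/def2-SVP in the gas phase.

Now walk on along the path, with your eye on N3-C4 and N9-C2: at 97% of the stretch of the path in which the bonds change, the electronic energy at B3LYP-D3(BJ)/def2-SVP in the gas phase is 52.1 kcal/mol below the complex of the two partners, with N3-C4 at 1.53 Å (bond order 1.10), N9-C2 at 1.40 Å (1.21). At 97% of that stretch the path is not yet at its end: the energy there lies 21.5 kcal/mol above the minimum at the product end of the path. The whole step has a reaction energy of -73.6 kcal/mol between the minima at the two ends of the path, in electronic energy at B3LYP-D3(BJ)/def2-SVP in the gas phase.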